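`C/[C:1](C1CC1)=[S+:7]\[O-:4].FC(F)(F)[C:5]#[C:3]C(F)(F)F`

How far along its path does the saddle point of this step lie, how does that go with the reaction energy, and does the step go with its class?

The ring of atoms in which the bonds change holds C1, S7, O4, C3 and C5: at the saddle point these reacting atoms form a ring of five atoms. The step as drawn runs `C/[C:1](C1CC1)=[S+:7]\[O-:4].FC(F)(F)[C:5]#[C:3]C(F)(F)F>>C[C@@:1]1(C2CC2)[S:7][O:4][C:3](C(F)(F)F)=[C:5]1C(F)(F)F`. As drawn, from left to right, this step is a 1,3-dipolar cycloaddition of a sulfine (a thiocarbonyl oxide) to an alkyne.

The sulfine offers a three-atom chain, C1, S7 and O4. C1 is double-bonded to S7, S7 carries the formal positive charge, and O4, singly bonded to S7, carries the formal negative charge. C1 bears a methyl group and a cyclopropyl group and holds no hydrogen of its own.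

The second partner is an alkyne whose triple bond joins C5 and C3. Each of these two carbons bears a trifluoromethyl group, so the alkyne is symmetric as drawn, and the labels C3 and C5 only tell its two ends apart. The fluorine atoms stand on the carbons next to the triple bond, three on each, and none stands on a reacting atom.

Two bonds form. C1-C5 forms between the carbon of the sulfine and one alkyne carbon, and O4-C3 forms between the oxygen and the other alkyne carbon. C1-S7 drops to a single bond, and C5-C3 drops to a double bond. S7-O4 is drawn as a single bond on both sides of the arrow, and the formal charges on S7 and O4 are gone in the product.

In the product, C1 is bonded to S7 and C5, C5 to C3, C3 to O4, and O4 to S7, and these links make up one ring. C1 now carries four different groups, the methyl group, the cyclopropyl group, S7 and C5, and the product is drawn with one configuration at that centre. The ring's double bond lies between C3 and C5, with a trifluoromethyl group on each of them. S7 holds two single bonds, to C1 and O4. The methyl and cyclopropyl groups stay on C1, and the trifluoromethyl groups stay on C5 and C3, through the step.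

A bond's progress is the share made of its change in Wiberg bond order from end to end of the path; the energies, electronic, in the gas phase, at B3LYP-D3(BJ)/def2-SVP, count from the complex of the two partners. The barrier comes to 13.9 kcal/mol, the reaction energy to -56.3 kcal/mol. The saddle point has C1-C5 at 2.52 Å (bond order 0.21) and O4-C3 at 1.93 Å (bond order 0.39). There the two forming bonds have come 27% of their way on the mean; in its class, 405 steps computed alike, the median is 30% and eight of ten lie between 28% and 31%: this step lies at the lower edge of that span, within a point of its end. Halved at the median of their reaction energies, -57.5 kcal/mol, these steps show a median of 29% at the saddle points of the more downhill half and of 30% in the other half: within a point of each other: in this class the two halves do not part; this step is of the less downhill half. Taken class by class, 87 classes computed alike: the classes' saddle points lie at a median of 27% in the third with the most downhill median reaction energies (-107.9 kcal/mol to -31.5 kcal/mol), 39% in the middle third, 51% in the third at the uphill end (-9.5 kcal/mol to +39.7 kcal/mol); this step's class, at -57.5 kcal/mol, belongs to the first third; for related steps textbooks know this direction, the more downhill the earlier the saddle point, as the Hammond postulate. A next step of this step's class has 2 points to allow for around the class's median: eight of ten or more of its steps keep within that. A basis as small as def2-SVP describes oxidised sulfur poorly. On the same geometries the more reliable ωB97M-V/def2-TZVP gives this step a barrier of 19.8 kcal/mol and a reaction energy of -49.5 kcal/mol. At ωB97M-V/def2-TZVP the median reaction energy for this step's class would be about -50 kcal/mol in place of -57.5 kcal/mol.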